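`F[C@:8]1(CC2CC2)[N:3]=[N:4]1`

A fluorine atom and a cyclopropylmethyl group sit on C8, the ring carbon of the diazirine, in the step `F[C@:8]1(CC2CC2)[N:3]=[N:4]1>>F[C:8]CC1CC1.[N:3]#[N:4]`. The step drawn here, read from left to right, is a loss of dinitrogen from a diazirine to a carbene. The reactant `F[C:8]1(CC2CC2)[N:3]=[N:4]1` holds two rings of three atoms each. The ring that reacts consists of C8, N3 and N4, with a double bond drawn between the two nitrogen atoms. C8-N3 breaks and C8-N4 breaks in the same step, which opens that ring and separates the nitrogen pair from the carbon framework. The product side holds two molecules. One is the carbene `F[C:8]CC1CC1`, in which C8 is bonded to two atoms and carries no formal charge. The other is dinitrogen `[N:3]#[N:4]`, made of N3 and N4 alone, and N3-N4 rises to a triple bond. No bond forms between atoms that were unbonded in the reactant. Everything here is at B3LYP-D3(BJ)/def2-SVP in the gas phase, the geometries and harmonic frequencies too; in this class one molecule becomes two; both reaction energies are taken between the separate, relaxed molecules of the two sides, the reactant side's energy being taken off the product side's. In electronic energy the reaction energy is 14.6 kcal/mol, with zero-point energy 10.2 kcal/mol: this step's correction comes to -4.4 kcal/mol. The correction is a change in zero-point energy, the energy that every vibration keeps even at absolute zero: where one molecule splits, some of its vibrations turn into translation and rotation of the two parts, which takes from the product side's zero-point energy. Across all classes, over 8,144 computed steps in which one molecule becomes two (none larger than 24 non-hydrogen atoms), the corrections centre on a median of -3.8 kcal/mol, with four in five between -5.0 kcal/mol and -2.4 kcal/mol; for a step whose class is not counted, that gives: electronic reaction energy less 3.8 kcal/mol, margin 1.4 kcal/mol. Counting this class alone, 107 steps give a median correction of -4.1 kcal/mol, four in five between -4.4 kcal/mol and -3.2 kcal/mol; this step lies at the lower end of that range. For a further step of the class: take 4.1 kcal/mol off its electronic reaction energy to obtain the one with zero-point energy; margin 0.9 kcal/mol, that range's farthest reach from its median; the margins told here describe the correction's spread, not the reaction energy's accuracy. For this step the count of molecules alone leads to 10.8 kcal/mol, the calculation to 10.2 kcal/mol: a gap of 0.6 kcal/mol, inside the count's margin of 1.4 kcal/mol. By the class's rule the estimate is 14.6 kcal/mol less 4.1 kcal/mol, or 10.5 kcal/mol: a gap of 0.3 kcal/mol to the computed 10.2 kcal/mol, inside that rule's margin of 0.9 kcal/mol; on this step the class's rule is the closer of the two. This step's electronic reaction energy is better taken from ωB97M-V/def2-TZVP, which on the same geometries gives +8.5 kcal/mol.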